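`FC(F)(F)C(F)(F)[CH:9]=[CH2:2].Fc1cc(F)cc([C:5](=[O:7])[O:1][OH:4])c1>>FC(F)(F)C(F)(F)[C@@H:9]1[CH2:2][O:4]1.Fc1cc(F)cc([C:5]([OH:7])=[O:1])c1`

`COC[CH:9]=[CH2:2].Fc1cc(F)cc([C:5](=[O:7])[O:1][OH:4])c1>>COC[C@H:9]1[CH2:2][O:4]1.Fc1cc(F)cc([C:5]([OH:7])=[O:1])c1`

Each of the two reactions drawn here, read from left to right, is an epoxidation of an alkene by a peracid (the Prilezhaev reaction).

The single change between the two structures lies in the group on C9: the pentafluoroethyl member carries a pentafluoroethyl group there, the methoxymethyl member a methoxymethyl group. Every other atom of the drawing is common to both. In each member the alkene is a terminal one, with C2 as its unsubstituted methylene end and C9 as the carbon that bears the varied group. The oxidant is the same peracid in both: a benzene ring with two fluorine atoms, each meta to the ring carbon that bears C5. C5 is double-bonded to O7 and single-bonded to O1, and the chain continues from O1 to O4 and on to H4.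

The bond changes are the same in the two members. C2-O4 and C9-O4 form, O4-O1 and O4-H4 break, and H4-O7 forms. C2-C9 drops to a single bond, C5-O7 drops to a single bond, and O1-C5 rises to a double bond. The varied group sits directly on a reacting atom, C9, which is one end of the new C9-O4 bond.

Each member yields an epoxide, a three-membered ring of two carbons and one oxygen that bears the varied group as its substituent. The second product is the carboxylic acid with the same difluorinated ring. In that acid, O1 is the carbonyl oxygen and O7 carries the former H4.

Two barriers that lie 1.0 kcal/mol or less apart count as too close to call; the level and the medium stay the same throughout: B3LYP-D3(BJ)/def2-SVP, in the gas phase; a barrier means, for both members, the height above the separated molecules; one set of geometries, from B3LYP-D3(BJ)/def2-SVP, serves both kinds of energy, and the harmonic frequencies come from there too; a zero-point-corrected energy holds the electronic energy and the zero-point energy of the harmonic vibrations.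

For the pentafluoroethyl member the barrier in electronic energy is 16.1 kcal/mol, for the methoxymethyl member it is 8.8 kcal/mol: the two lie 7.3 kcal/mol apart, and the methoxymethyl member has the lower barrier.

In the zero-point-corrected energy, the pentafluoroethyl member has a barrier of 15.6 kcal/mol and the methoxymethyl member one of 8.9 kcal/mol; between the two lies a gap of 6.7 kcal/mol, the methoxymethyl member being the lower.

The change from electronic energy to the zero-point-corrected energy moves the pentafluoroethyl member's barrier by -0.5 kcal/mol and the methoxymethyl member's by +0.1 kcal/mol; with its sign, as the methoxymethyl member's barrier less the pentafluoroethyl member's, the gap reads -7.3 kcal/mol and then -6.7 kcal/mol: a move of 0.6 kcal/mol.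

For the 551 pairs counted in this class, which 404 reactions make up, the median size of a barrier's move is 0.2 kcal/mol, that of a gap's move 0.1 kcal/mol; 0.3 kcal/mol or less is the move of eight gaps in ten; 390 of the pairs have a gap that is called in electronic energy: in the zero-point-corrected energy the order is kept in 380 of these, turned round in none and too close to call in 10; this pair is one of those counted.

Turning to a further pair of the class, what the gap is in electronic energy serves as the estimate in the zero-point-corrected energy, and eight of ten stay within 0.3 kcal/mol of that; a barrier by itself moves by 0.2 kcal/mol in the median, at least twice as far as a gap (0.1 kcal/mol); how true the harmonic treatment is lies outside these numbers.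

Worked on this pair: a move of 0.6 kcal/mol, beyond the allowance of 0.3 kcal/mol; the methoxymethyl member has the lower barrier in electronic energy and in the zero-point-corrected energy alike: the order holds.

How often such an estimate holds was counted on some computed cases of the class; for further cases it may hold less often.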